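This case begins at the reactant end of the path, where two separate molecules stand and neither new bond exists. One reactant, `CC[C:6]#[N+:3][N-:4]C`, carries an ethyl group on C6 and a methyl group on N4. In it C6 and N3 are joined by a triple bond, N3 bears a formal positive charge and N4 a formal negative one, and the three atoms C6, N3 and N4 make a chain with C6 and N4 at its ends. The other reactant, `[CH2:2]=[O:7]`, has a double bond between C2 and O7, and C2 carries two hydrogens.

The whole step is written `CC[C:6]#[N+:3][N-:4]C.[CH2:2]=[O:7]>>CC[C:6]1=[N:3][N:4](C)[CH2:2][O:7]1`. As drawn, from left to right, this step is a 1,3-dipolar cycloaddition of a nitrile imine to a carbonyl group.

Two bonds form, C6-O7 and N4-C2, so oxygen joins the carbon end of the chain and C2 joins its nitrogen end. The drawn product holds a five-membered ring. Its members are C6, N3, N4, C2 and O7. In the product O7-C2 drops to a single bond, C6-N3, triple in the reactant, is drawn double, and the formal charges on N3 and N4 are absent. The ethyl group stays on C6 and the methyl group stays on N4.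

The drawing fixes the connections and nothing beyond them; the energy along the path has to come from the calculation. For what comes next, the level is B3LYP-D3(BJ)/def2-SVP in the gas phase and the energies are given in electronic energy, unless something else is named; a barrier is counted from the complex of the two partners. Throughout, by bond order is meant the Wiberg bond order in the IAO basis, by charge the IAO charge.

The atom pairs to watch are C6 with O7 and N4 with C2. In the calculation, at 3% of the stretch of the path in which the bonds change the electronic energy at B3LYP-D3(BJ)/def2-SVP in the gas phase is 1.9 kcal/mol above the complex of the two partners, with C6-O7 at 2.67 Å (bond order 0.04), N4-C2 at 2.45 Å (0.14).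

Where along this stretch does the transition state lie? The transition state lies at 40% of the stretch of the path in which the bonds change.

How high does that saddle point stand? The calculation arrives at a barrier in electronic energy above the complex of the two partners at B3LYP-D3(BJ)/def2-SVP in the gas phase that comes to 4.5 kcal/mol. Beside it stands a barrier in electronic energy above the complex of the two partners at ωB97M-V/def2-TZVP//B3LYP-D3(BJ)/def2-SVP in the gas phase that comes to 3.9 kcal/mol.

How far have the bond changes come at that saddle point? Judged by how far the bond changes have come at the transition state, 23% on average (under 40% early, over 60% late), the transition state is early; the per cent of the stretch says where it lies on the way, which is another measure. As for the profile, the path has a single stage.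

Beyond the saddle point, attention returns to C6-O7 and N4-C2, the two bonds that form. Here the calculation has this: at 51% of the stretch of the path in which the bonds change the electronic energy at B3LYP-D3(BJ)/def2-SVP in the gas phase is 3.4 kcal/mol above the complex of the two partners, with C6-O7 at 2.11 Å (bond order 0.28), N4-C2 at 1.99 Å (0.47).

The point at 51% of that stretch is not the path's end: its energy stands 54.0 kcal/mol above the minimum at the product end of the path. The step as a whole comes with a -50.6 kcal/mol reaction energy in electronic energy between the minima at the two ends of the path at B3LYP-D3(BJ)/def2-SVP in the gas phase. For steps of this kind the more reliable ωB97M-V/def2-TZVP puts the reaction energy about 8 kcal/mol lower than B3LYP-D3(BJ)/def2-SVP does, which would make it about -59 kcal/mol for this step.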